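What happens to the bonds in this step, and what does its barrier tell me about a further step of the same kind?

Take the step as drawn: `CC(C)(C)[C:7]#[N+:3][CH-:4]/[C:1](C(F)(F)F)=[N:5]/C>>CC(C)(C)[c:7]1[n:5](C)[c:1](C(F)(F)F)[cH:4][n:3]1`.

The step drawn here, read from left to right, is a ring closure of a C-imidoyl nitrile ylide to an imidazole.

In the reactant, a tert-butyl group sits on C7, and C7 is triply bonded to N3, which carries the formal positive charge. N3 is joined to C4, a carbon with one hydrogen and the formal negative charge. C4 is bonded to C1, which bears a trifluoromethyl group and a double bond to N5, and N5 carries a methyl group. The product holds a five-membered ring and carries no formal charge. The new bond C7-N5 closes that ring. C1-N5 drops to a single bond. C4-C1 rises to a double bond. C7-N3 is a triple bond in the reactant and a double bond in the product, with the ring drawn in localised form.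

A barrier is counted from the reactant at its lowest located minimum; the barriers told here are electronic energies, all at B3LYP-D3(BJ)/def2-SVP; a solvent model enters by single points alone, on the geometries optimised in the gas phase. In the gas phase this step's barrier is 1.1 kcal/mol; in a conductor-like polarizable continuum model of toluene it is 1.5 kcal/mol, and the shift is +0.4 kcal/mol. Taking the 77 counted steps of the class together, the median shift of the barrier is +0.5 kcal/mol; eight of ten lie between +0.2 kcal/mol and +0.7 kcal/mol; this step belongs to those counted and lies within that span. Where a further step of this class comes in, the estimate of the barrier in the conductor-like model of toluene is the value in the gas phase plus 0.5 kcal/mol; the margin that goes with the estimate is 0.3 kcal/mol, the farthest that the span runs from its median; that margin is on the change of medium alone; at 0.3 kcal/mol the margin is over half of the median's 0.5 kcal/mol: the rule says which way the barrier shifts rather than how far. For the step at hand, 1.1 kcal/mol plus 0.5 kcal/mol gives 1.6 kcal/mol, while the conductor-like model of toluene gives 1.5 kcal/mol; the gap, 0.1 kcal/mol, lies inside the margin; without the 0.5 kcal/mol of the rule the gap is 0.4 kcal/mol.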